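What does exchanging the tert-butyl group of `CC(C)(C)[C@H]1C[C@@H:3]2[N:7]=[CH:1][C@H:6]1[N:5]=[N:4]2` for the methoxycarbonyl group of `COC(=O)[C@@H]1C[C@H]2N=C[C@@H]1N=N2` do to the barrier for loss of dinitrogen?

As drawn, the two reactants share one bicyclic skeleton with a bridge of N4 and N5 between C3 and C6. The bonds C6-N5 and N4-C3 break, and N4 and N5 leave as dinitrogen. The varied group stands on the saturated ring carbon bonded to C6, next to a reacting atom; that carbon itself neither makes nor breaks a bond. A methylene links that carbon to C3.

The forecaster reasoned that the group would act on the barrier only through C6 and through the rigid frame. The forecaster expected the ester group to have a weak effect, with little charge developing at C6. The forecaster pictured the tert-butyl group pressed against the nearby nitrogen in the reactant. It reasoned that this contact would relax on the way to the transition state, and that the release should ease the barrier. The forecaster concluded that the tert-butyl member should have the lower barrier, and it judged that the two barriers would lie close together.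

Barriers are counted from the reactant at its lowest located minimum; unless something else is named they are given in electronic energy, in the gas phase, at ωB97M-V/def2-TZVP//B3LYP-D3(BJ)/def2-SVP. On the ordering of the two members, the blind forecast that the tert-butyl member would have the lower barrier does not hold: the barrier in electronic energy above the reactant at its lowest located minimum at ωB97M-V/def2-TZVP//B3LYP-D3(BJ)/def2-SVP in the gas phase for the methoxycarbonyl member, 10.8 kcal/mol, is lower than that for the tert-butyl member, 12.9 kcal/mol. The blind forecast of 1.2 kcal/mol for the gap by which the tert-butyl member would lie below the other, both barriers taken in electronic energy above the reactant at its lowest located minimum at ωB97M-V/def2-TZVP//B3LYP-D3(BJ)/def2-SVP in the gas phase, came out 3.3 kcal/mol too large. Going from the tert-butyl group to the methoxycarbonyl group, the barrier in electronic energy above the reactant at its lowest located minimum at ωB97M-V/def2-TZVP//B3LYP-D3(BJ)/def2-SVP in the gas phase of the methoxycarbonyl member lies 2.1 kcal/mol below that of the tert-butyl member.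

Now the transition states. Bond orders are Wiberg bond orders in the IAO basis and charges are IAO charges, at B3LYP-D3(BJ)/def2-SVP. The varied group stands next to C6. The bond to ask about is C6-N5, then N4-C3. At the transition state of the tert-butyl member, C6-N5 and N4-C3 are about equally far along, and C6-N5 and N4-C3 are about equally far along at the transition state of the methoxycarbonyl member. Across the pair, the two members are about the same in the share of its change in bond order that C6-N5 has made, the share of its change in bond order that N4-C3 has made, the charge on C6, the charge on N5, the charge on N4 and the charge on C3, all at the transition state.

The step ends at the six-membered ring `CC(C)(C)[C@@H]1C=CN=CC1` or `COC(=O)[C@H]1C=CN=CC1`, each beside dinitrogen. For these end points, the reaction energy in electronic energy between the separate, relaxed molecules of the two sides at ωB97M-V/def2-TZVP//B3LYP-D3(BJ)/def2-SVP in the gas phase for the tert-butyl member, -34.1 kcal/mol, and that for the methoxycarbonyl member, -33.9 kcal/mol, are about the same.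

Last, the level used for the geometries: the barrier in electronic energy above the reactant at its lowest located minimum at B3LYP-D3(BJ)/def2-SVP in the gas phase for the methoxycarbonyl member, 7.4 kcal/mol, is lower than that for the tert-butyl member, 9.3 kcal/mol.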